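Begin with what the drawing fixes, and with nothing more: `C(CCOc1ccc(cc1)C(F)(F)F)Nc1nc(N)n[c:6](c1N=O)[O-:5].[CH3:8][Br:1]>>FC(c1ccc(cc1)OCCCNc1nc(n[c:6]([O:5][CH3:8])c1N=O)N)(F)F.[Br-:1]`. O5 carries the formal negative charge and sits on the ring carbon C6, whose ring neighbours are a nitrogen and the carbon bearing the nitroso group. C8 carries three hydrogens and Br1. Between the two sides O5-C8 forms and C8-Br1 breaks, which leaves a methoxy group on C6 and a bromide anion. What happens here is an SN2 attack on an alkyl halide by an aryloxide.

What has to be known before anyone quotes the barrier of this step? Which kind of energy is meant? From which zero is it counted? How far apart do those choices place the numbers for one saddle point? A convention comes first: numbers mean gas-phase electronic energy, counted from the separated molecules, unless noted. Energies and structures were obtained with OrbMol v2 (a neural network potential).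

How high is the saddle point on that convention? The computation shows a 9.6 kcal/mol barrier in electronic energy above the separate molecules. Is a bare electronic figure the whole answer? The next kind of energy to test is free energy, and its treatment of soft vibrations needs defining. In the scheme after Grimme, each vibration's entropy lies between that of a harmonic oscillator and that of a free rotor, the softer vibrations lying closer to the rotor, while zero-point energy and enthalpy stay harmonic. The barrier measured from the separated molecules goes up by 12.0 kcal/mol when free energy (298 K and 1 atm, Grimme's treatment of low modes) takes the place of electronic energy. In free energy this step carries a 21.6 kcal/mol barrier in free energy above the separated molecules. The path was followed from a single initial conformer.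

The zero needs the same scrutiny. Two partners offer a second one beside the isolated molecules: the minimum that they form as a pair. How far apart do the two zeros lie? The electronic barrier is 10.0 kcal/mol higher from the complex of the two partners than from the isolated molecules. Which figures belong to that second zero? The step shows a 19.6 kcal/mol barrier in electronic energy above the partners' complex, and beside it stands a 20.8 kcal/mol barrier in free energy above the two partners' complex. The potential imitates ωB97M-V/def2-TZVPD.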